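`C=CC[N:1]=[N+:4]=[N-:2].COB(OC)[C:5]#[CH:6]`

You have an allyl group on N1 and a boron atom carrying two methoxy groups on C5: `C=CC[N:1]=[N+:4]=[N-:2].COB(OC)[C:5]#[CH:6]>>C=CC[n:1]1[n:4][n:2][cH:6][c:5]1B(OC)OC`. The step drawn here, read from left to right, is a 1,3-dipolar cycloaddition of an azide to an alkyne. What are the two molecules? The left one is allyl azide, a chain of three nitrogens: N1 bears the allyl group through its methylene carbon, N4 in the middle carries the formal positive charge, and N2 at the end carries the formal negative charge. The right one is a terminal alkyne, with the boron on C5 and one hydrogen on C6. Which bonds are new? N1-C5 forms, joining the allyl-bearing nitrogen to the boron-bearing carbon, and N2-C6 forms, joining the terminal nitrogen to the carbon with the hydrogen. What do you get? A five-membered triazole ring of N1, N4, N2, C6 and C5, with the allyl group on N1, the boron and its two methoxy groups on C5, and the hydrogen on C6. Gas phase, electronic energies, barriers from the complex of the two partners; the geometries come from B3LYP-D3(BJ)/def2-SVP. From B3LYP/def2-SVP to B3LYP-D3(BJ)/def2-SVP this step's barrier goes from 19.0 kcal/mol to 17.7 kcal/mol: by -1.3 kcal/mol. That move has a median of -1.1 kcal/mol in its class (34 steps computed alike) and runs from -2.0 kcal/mol to -0.1 kcal/mol in eight of ten: this step lies inside that span. The barrier at B3LYP-D3(BJ)/def2-SVP of a next step computed alike is estimated by its barrier at B3LYP/def2-SVP with the class's median added, give or take 1.0 kcal/mol: it held in eight of ten or more of these steps. With nothing added this step's barrier at B3LYP/def2-SVP lies 1.3 kcal/mol from the one at B3LYP-D3(BJ)/def2-SVP; the class's median brings it to 17.9 kcal/mol, which is 0.2 kcal/mol off: within the allowance. The 34 steps counted include this step.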